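`Fc1ccc([C:4]#[N+:1][CH2-:2])cc1.C/[CH:6]=[CH:7]\C=O`

C4-C6 and C2-C7 are the bonds to be made, and no bond between two atoms has to be broken, in the reaction drawn as `Fc1ccc([C:4]#[N+:1][CH2-:2])cc1.C/[CH:6]=[CH:7]\C=O>>C[C@H:6]1[C:4](c2ccc(F)cc2)=[N:1][CH2:2][C@H:7]1C=O`.

The step drawn here, read from left to right, is a 1,3-dipolar cycloaddition of a nitrile ylide to an alkene.

The ylide, `[CH2-:2][N+:1]#[C:4]c1ccc(F)cc1`, has a chain of three reacting atoms: C4, N1 and C2. C4 carries a benzene ring with a fluorine para to it and is triply bonded to N1. N1 bears the formal positive charge and is singly bonded to C2, a methylene carbon that bears the formal negative charge.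

The partner, `C/[CH:6]=[CH:7]\C=O`, is an aldehyde with a carbon-carbon double bond, C6-C7. C6 carries a methyl group and one hydrogen, and C7 carries a formyl group and one hydrogen. As drawn, the methyl and formyl groups stand cis across the double bond.

The product, `C[C@H:6]1[C:4](c2ccc(F)cc2)=[N:1][CH2:2][C@H:7]1C=O`, is a single molecule built on a five-membered ring, which runs through C4, C6, C7, C2 and N1 in that order. The new bond C4-C6 joins the aryl-bearing end of the ylide to the methyl-bearing carbon of the aldehyde. The new bond C2-C7 joins the methylene end of the ylide to the formyl-bearing carbon. C6-C7 drops to a single bond. The triple bond of the ylide appears in the ring as a double bond between C4 and N1, and the product carries no formal charge on N1 or C2. C6 and C7 are both drawn as stereocentres in the product.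

By reaction energy is meant the difference between the separate, relaxed molecules of the two sides; both levels are run on one set of geometries, from B3LYP-D3(BJ)/def2-SVP; electronic energies in the gas phase are used throughout.

This step's reaction energy reads -66.1 kcal/mol at B3LYP-D3(BJ)/def2-SVP and -74.8 kcal/mol at ωB97M-V/def2-TZVP: a shift of -8.7 kcal/mol.

In this class, with 440 steps counted, the shift has its median at -6.5 kcal/mol; -7.8 kcal/mol to -5.7 kcal/mol holds eight of ten; this step is among those counted and lies under that span.

On a further step of the class, take 6.5 kcal/mol off the value at B3LYP-D3(BJ)/def2-SVP, and the result estimates that step's reaction energy at ωB97M-V/def2-TZVP, give or take 1.3 kcal/mol, as far as that span reaches from the median; the margin tells how well the one level can stand in for the other in this class, not how accurate either is.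

For this step the rule yields -66.1 kcal/mol less 6.5 kcal/mol, that is -72.6 kcal/mol; at ωB97M-V/def2-TZVP the calculation gives -74.8 kcal/mol, a gap of 2.2 kcal/mol, outside the margin; the rule aside, 8.7 kcal/mol separates the value at B3LYP-D3(BJ)/def2-SVP from the value at ωB97M-V/def2-TZVP.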